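`Cn1cc(Cl)[n:4][c:7]1[N:5]=[N+:6]=[N-:1]`

A five-membered ring carries three things worth noting. C7 lies between N4 and the nitrogen that bears the methyl group, and C7 also bears an azide chain running N5, N6, N1. A chlorine sits on the ring carbon next to N4, while N4 itself bears no group.

What does the drawing ask of these atoms? The step as drawn is `Cn1cc(Cl)[n:4][c:7]1[N:5]=[N+:6]=[N-:1]>>Cn1cc(Cl)[n:4]2[c:7]1[n:5][n:6][n:1]2`. The step drawn here, read from left to right, is an azide-tetrazole ring closure. The bond N4-N1 forms, and no drawn bond breaks. The product carries a second five-membered ring, fused to the first.

How high should the climb be? The forecaster reasoned that N1 and N4 were held close by the geometry and that the azide chain was easily bent. N4 was expected to act as the nucleophilic partner toward N1. The chlorine should weaken that nitrogen a little and should raise the barrier slightly.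

Where should the closed form lie? The forecaster reasoned that the gain from the new bond would be offset by what the open azide gave up. The closed form was expected to lie slightly below the azide.

Now for the height of the saddle point. Here, unless something else is named, an energy here is an electronic energy at ωB97M-V/def2-TZVP on geometries from B3LYP-D3(BJ)/def2-SVP in the gas phase, and a barrier is counted from the reactant at its lowest located minimum. The climb comes out as a 25.6 kcal/mol barrier in electronic energy above the reactant at its lowest located minimum at ωB97M-V/def2-TZVP//B3LYP-D3(BJ)/def2-SVP in the gas phase. Concerning that height, the blind forecast of 21.0 kcal/mol for the barrier in electronic energy above the reactant at its lowest located minimum at ωB97M-V/def2-TZVP//B3LYP-D3(BJ)/def2-SVP in the gas phase was 4.6 kcal/mol too low.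

What becomes of this number in other kinds of energy? Next comes a 25.1 kcal/mol barrier in electronic energy with zero-point energy above the reactant at its lowest located minimum at ωB97M-V/def2-TZVP//B3LYP-D3(BJ)/def2-SVP in the gas phase. The enthalpy scale shows a 24.5 kcal/mol barrier in enthalpy above the reactant at its lowest located minimum at ωB97M-V/def2-TZVP//B3LYP-D3(BJ)/def2-SVP in the gas phase. The free-energy scale opens with a 26.0 kcal/mol barrier in free energy (harmonic, 1 atm) above the reactant at its lowest located minimum at ωB97M-V/def2-TZVP//B3LYP-D3(BJ)/def2-SVP in the gas phase. With the other standard state the figure is a 26.0 kcal/mol barrier in free energy (harmonic, 1 M) above the reactant at its lowest located minimum at ωB97M-V/def2-TZVP//B3LYP-D3(BJ)/def2-SVP in the gas phase.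

The treatment of low modes after Grimme gives each vibration an entropy between that of a harmonic oscillator and that of a free rotor, closer to the rotor the softer the vibration, while zero-point energy and enthalpy stay harmonic. Under that treatment the calculation has a 25.8 kcal/mol barrier in free energy (low modes after Grimme, 1 atm) above the reactant at its lowest located minimum at ωB97M-V/def2-TZVP//B3LYP-D3(BJ)/def2-SVP in the gas phase. The other standard state gives a 25.8 kcal/mol barrier in free energy (low modes after Grimme, 1 M) above the reactant at its lowest located minimum at ωB97M-V/def2-TZVP//B3LYP-D3(BJ)/def2-SVP in the gas phase.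

What do other levels say on the same geometries? On the geometries optimised at B3LYP-D3(BJ)/def2-SVP, the saddle point's and those of the minima on both sides, the barrier in electronic energy above the reactant at its lowest located minimum in the gas phase comes to 27.7 kcal/mol at B3LYP-D3(BJ)/def2-SVP, 27.3 kcal/mol at B3LYP-D3(BJ)/def2-TZVP, 27.5 kcal/mol at M06-2X/6-31G(d), 27.4 kcal/mol at ωB97X-D/6-311+G(d,p) and 25.6 kcal/mol at ωB97M-V/def2-TZVP. Taking the basis set first, in electronic energy in the gas phase, the change from B3LYP-D3(BJ)/def2-SVP to B3LYP-D3(BJ)/def2-TZVP//B3LYP-D3(BJ)/def2-SVP moves the barrier, counted from the reactant at its lowest located minimum, by 0.4 kcal/mol, which counts as about the same. Turning to another functional, in electronic energy in the gas phase, the change from B3LYP-D3(BJ)/def2-SVP to M06-2X/6-31G(d)//B3LYP-D3(BJ)/def2-SVP moves the barrier, counted from the reactant at its lowest located minimum, by 0.2 kcal/mol, which counts as about the same. For the remaining comparison, in electronic energy in the gas phase, the change from B3LYP-D3(BJ)/def2-SVP to ωB97X-D/6-311+G(d,p)//B3LYP-D3(BJ)/def2-SVP moves the barrier, counted from the reactant at its lowest located minimum, by 0.3 kcal/mol, which counts as about the same.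

Where does the step lead? The geometry's own level has a reaction energy in electronic energy between the minima at the two ends of the path at B3LYP-D3(BJ)/def2-SVP in the gas phase that comes to 15.2 kcal/mol. The path's two ends show a reaction energy in electronic energy between the minima at the two ends of the path at ωB97M-V/def2-TZVP//B3LYP-D3(BJ)/def2-SVP in the gas phase that comes to 9.5 kcal/mol. The two sides yield a reaction energy in electronic energy between the separate, relaxed molecules of the two sides at ωB97M-V/def2-TZVP//B3LYP-D3(BJ)/def2-SVP in the gas phase that comes to 9.5 kcal/mol. The blind forecast of -4.0 kcal/mol for the reaction energy in electronic energy between the separate, relaxed molecules of the two sides at ωB97M-V/def2-TZVP//B3LYP-D3(BJ)/def2-SVP in the gas phase was 13.5 kcal/mol too low.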